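`[F:9][C:7][F:1].CC(C)(OC(F)(F)F)[C:4]#[CH:2]`

C7, the carbene carbon, bears two fluorine atoms, F9 and F1, and no other group. C2 is the terminal carbon of the triple bond and carries its hydrogen. C4, the other carbon of that triple bond, is joined to a quaternary carbon that bears two methyl groups and a trifluoromethoxy group. In full, the step is `[F:9][C:7][F:1].CC(C)(OC(F)(F)F)[C:4]#[CH:2]>>CC(C)(OC(F)(F)F)[C:4]1=[CH:2][C@@:7]1([F:9])[F:1]`. The step drawn here, read from left to right, is an addition of a singlet carbene to an alkyne (a cyclopropene forms). Two bonds form, C7-C2 and C7-C4, and C2-C4 drops to a double bond.

From these structures the forecaster reasoned that the fluorine lone pairs would stabilize the empty p orbital of C7 and make the carbene a weak electrophile. It argued that an alkyne would be a poor pi donor. It thought that the trifluoromethoxy group would depress the pi nucleophilicity of the triple bond further. Reaching the cyclopropene ring should also demand distortion of the alkyne geometry. The forecaster concluded that the barrier would be that of a moderately difficult carbene addition. The forecaster argued that C2 would carry the larger coefficient of the donating pi orbital. It expected C7-C2 to shorten ahead of C7-C4. The forecaster judged that the transition state would be central, with both new bonds partly formed. The forecaster pictured one stage with no hidden intermediate.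

By bond order is meant the Wiberg bond order in the IAO basis. Barriers are counted from the complex of the two partners; unless something else is named they are given in electronic energy, in the gas phase, at B3LYP-D3(BJ)/def2-SVP.

Where does the transition state lie? The transition state lies at 41% of the stretch of the path in which the bonds change. The atoms to look at are C7, C2 and C4: 41% into the stretch of the path in which the bonds change, the electronic energy at B3LYP-D3(BJ)/def2-SVP in the gas phase stands at 9.5 kcal/mol above the complex of the two partners; C7-C2 is 2.53 Å long (bond order 0.35), C7-C4 is 1.96 Å long (0.40). Over the complex, the calculation gives a 14.6 kcal/mol barrier in electronic energy above the complex of the two partners at ωB97M-V/def2-TZVP//B3LYP-D3(BJ)/def2-SVP in the gas phase. The path itself has a 9.5 kcal/mol barrier in electronic energy above the complex of the two partners at B3LYP-D3(BJ)/def2-SVP in the gas phase. The blind forecast of 14.0 kcal/mol for the barrier in electronic energy above the complex of the two partners at B3LYP-D3(BJ)/def2-SVP in the gas phase came out 4.5 kcal/mol too high. On the position of this point, the blind forecast that the transition state would be central does not hold: the two forming bonds have made 36% of their change in bond order at the transition state, on average: by that measure (under 40% early, over 60% late) it is early; where it lies on the way, in per cent of the stretch, is another measure.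

Do C7-C2 and C7-C4 change together or one after the other? The blind forecast that C7-C2 would change before C7-C4 along the path has the numbers leaning against it: they put C7-C4 ahead, though not by enough on every measure for a firm call. C7-C2 is half changed at 53% of the stretch of the path in which the bonds change, and C7-C4 is half changed at 46% of that stretch.

Then C7-C2 and C7-C4 once again: 99% into the stretch of the path in which the bonds change, the electronic energy at B3LYP-D3(BJ)/def2-SVP in the gas phase stands at 27.7 kcal/mol below the complex of the two partners; C7-C2 is 1.72 Å long (bond order 0.87), C7-C4 is 1.42 Å long (1.04). The point at 99% of that stretch is not the path's end: its energy stands 26.7 kcal/mol above the minimum at the product end of the path. The calculation gives a -54.4 kcal/mol reaction energy in electronic energy between the minima at the two ends of the path at B3LYP-D3(BJ)/def2-SVP in the gas phase. The blind forecast that the path would run in one stage holds: the path runs in one stage.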